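Question: what does the step `CC(=O)[CH:1]=[N+:6]=[N-:5].CC[CH:3]=[S:9]>>CC[C@@H:3]1[N:5]=[N:6][C@H:1](C(C)=O)[S:9]1` do to its reacting atoms, and what does its barrier come to in two kinds of calculation on one set of geometries?

In `CC(=O)[CH:1]=[N+:6]=[N-:5]` an acetyl group sits on C1, and C1 carries one hydrogen besides. C1 is joined by a double bond to N6, which bears a formal positive charge, and N6 is joined by a double bond to the terminal atom N5, which bears a formal negative charge. In `CC[CH:3]=[S:9]` an ethyl group and one hydrogen sit on C3, and C3 is joined by a double bond to S9, a sulfur atom with no other substituent.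

The step drawn here, read from left to right, is a 1,3-dipolar cycloaddition of a diazo compound to a thiocarbonyl group.

The two ends of the diazo unit, C1 and N5, meet the two ends of the thiocarbonyl group, S9 and C3. Carbon pairs with sulfur at one end and nitrogen with carbon at the other: C1-S9 forms, and N5-C3 forms. Both new bonds are drawn as single bonds. C1-N6 drops to a single bond, and S9-C3 drops to a single bond. N6-N5 is drawn as a double bond on both sides of the arrow.

The product `CC[C@@H:3]1[N:5]=[N:6][C@H:1](C(C)=O)[S:9]1` is a ring of five atoms, closed by the two new bonds, and it carries no formal charges. C1 now bears the acetyl group, one hydrogen and S9; C3 bears the ethyl group, one hydrogen and N5 as well as S9. Both carbons are drawn as stereocentres.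

Electronic energies in the gas phase, barriers from the separated molecules; both levels on geometries from B3LYP-D3(BJ)/def2-SVP. This step's barrier reads 11.8 kcal/mol at B3LYP/def2-SVP and 3.8 kcal/mol at B3LYP-D3(BJ)/def2-SVP, a move by -8.0 kcal/mol. Its class, 30 steps computed alike, has a median of -7.7 kcal/mol for that change, with eight of ten from -9.2 kcal/mol to -6.3 kcal/mol: this step lies inside that span. Add the class's median to a barrier at B3LYP/def2-SVP: in eight of ten or more of these steps the sum lay within 1.5 kcal/mol of the barrier at B3LYP-D3(BJ)/def2-SVP; on a next step of the class allow for as much. This step's own sum, 4.1 kcal/mol, misses its barrier at B3LYP-D3(BJ)/def2-SVP by 0.3 kcal/mol: within the allowance; with nothing added the two barriers lie 8.0 kcal/mol apart; this step is one of the 30 steps counted.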